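`c1cc([C@H:8]2[CH:6]=[CH:9][CH2:3][N:7]=[N:5]2)co1>>c1cc(/[CH:8]=[CH:6]/[CH:9]=[CH2:3])co1.[N:5]#[N:7]`

`N#Cc1cccc([C@H:8]2[CH:6]=[CH:9][CH2:3][N:7]=[N:5]2)c1>>N#Cc1cccc(/[CH:8]=[CH:6]/[CH:9]=[CH2:3])c1.[N:7]#[N:5]`

The two reactions shown share their class: either one, taken from left to right as drawn, is a retro-Diels-Alder loss of dinitrogen from a 3,6-dihydropyridazine to a diene.

A single group changes from one structure to the other: the 3-furyl member carries a 3-furyl group on C8, and the 3-cyanophenyl member carries a 3-cyanophenyl group on that same carbon. On the left-hand side of each reaction stands one molecule, with a six-membered ring of C8, C6, C9, C3, N7 and N5. On the right-hand side stand two molecules: an open chain of four carbons running from C8 through C6 and C9 to C3, and dinitrogen, made of N5 and N7. Two bonds break in both reactions: C8-N5 is lost, and C3-N7 is lost. Between atoms already bonded on the left, C8-C6 rises to a double bond, C9-C3 rises to a double bond, N7-N5 rises to a triple bond, and C6-C9 drops to a single bond. On the left-hand side the changed group sits directly on C8, an atom whose bonds change. On the right-hand side it sits on the same atom, now one end of the diene, with C3 as the methylene end. Within the 3-cyanophenyl group, the cyano group stands further off, on the phenyl ring.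

Right-hand side less left-hand side, taken between the separate, relaxed molecules of the two sides: that is either member's reaction energy; neither the kind of energy nor the level changes: each number is an electronic reaction energy at B3LYP-D3(BJ)/def2-SVP; which member has the lower, that is the more negative, reaction energy is said only for differences above 1.0 kcal/mol; the four numbers rest on the structures optimised in the gas phase. In the gas phase, -39.1 kcal/mol is computed as the reaction energy of the 3-furyl member, -37.5 kcal/mol as that of the 3-cyanophenyl member, so that the 3-furyl member lies 1.6 kcal/mol lower. Taken in a conductor-like polarizable continuum model of toluene, the reaction energy is -37.8 kcal/mol in the 3-furyl member's case and -36.3 kcal/mol in the 3-cyanophenyl member's: the 3-furyl member is lower in reaction energy by 1.5 kcal/mol. Subtracting the 3-furyl member's reaction energy from the 3-cyanophenyl member's gives the energy of a formal exchange: the 3-cyanophenyl member's reaction forwards, the 3-furyl member's backwards. Putting the conductor-like model of toluene in place of the gas phase shifts the 3-furyl member's reaction energy by +1.3 kcal/mol and the 3-cyanophenyl member's by +1.2 kcal/mol; the difference was +1.6 kcal/mol and becomes +1.5 kcal/mol: a change of 0.1 kcal/mol. The count for this class covers 315 pairs built from 253 reactions: 0.2 kcal/mol is the median size of a difference's change, 1.7 kcal/mol that of a reaction energy's shift; in eight pairs out of ten the change is 0.4 kcal/mol or less; 240 pairs can be ranked in the gas phase, and in the conductor-like model of toluene the ranking is unchanged in 233, reversed in none and lost, as too close, in 7; this pair is part of that count. For one more pair from the class, the difference in the gas phase serves as the estimate in the conductor-like model of toluene, to within 0.4 kcal/mol eight times out of ten; of the 240 ranked pairs the ranking survives in 233; one reaction energy alone shifts by 1.7 kcal/mol in the median, at least double the 0.2 kcal/mol of a difference; what is measured is the change of medium, not the error of the continuum model. Carried over unchanged, this pair's difference would be off by 0.1 kcal/mol, within the 0.4 kcal/mol allowed; in the gas phase as in the conductor-like model of toluene, the lower reaction energy belongs to the 3-furyl member.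

How often such an estimate holds was counted on some computed cases of the class; for further cases it may hold less often.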